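`COC(=O)C[n:7]1[n:6][c:1](-c2ccccc2)[o:9][c:4]1=O`

The ring as drawn has five atoms: N7, N6, C1, O9 and C4. C1 carries a phenyl group and is bonded to N6 and O9. C4 carries a carbonyl oxygen and is bonded to O9 and N7. N7 bears a methylene group joined to a methyl ester. The reaction as drawn is `COC(=O)C[n:7]1[n:6][c:1](-c2ccccc2)[o:9][c:4]1=O>>COC(=O)C[N-:7][N+:6]#[C:1]c1ccccc1.O=[C:4]=[O:9]`. Two bonds break, C1-O9 and N7-C4, and O9 and C4 leave the ring with the carbonyl oxygen as carbon dioxide. The step drawn here, read from left to right, is a loss of carbon dioxide from a 1,3,4-oxadiazol-2(3H)-one to a nitrile imine.

What would one look for in these structures? The forecaster reasoned that stretching C1-O9 would let the phenyl group and N6 stabilise the carbon end as it took shape. Breaking N7-C4 first would put negative charge on N7, and the forecaster judged that course worse. So C1-O9 was expected to lengthen first, with N7-C4 expected to follow. The forecaster pictured carbon dioxide still weakly bound at the transition state. That fragment was expected to depart in a second stage. The forecaster concluded that the transition state would be late because the products would lie above the reactant. The phenyl group was expected to lower the barrier somewhat, and the forecaster judged its height in a single estimate.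

Now to the calculation. What follows is electronic energy at B3LYP-D3(BJ)/def2-SVP in the gas phase wherever nothing else is named, with each barrier counted from the minimum at the reactant end of the path. By bond order is meant the Wiberg bond order in the IAO basis. The two bonds to watch are C1-O9 and N7-C4. 1% into the stretch of the path in which the bonds change, the electronic energy at B3LYP-D3(BJ)/def2-SVP in the gas phase stands at 12.6 kcal/mol above the minimum at the reactant end of the path; C1-O9 is 1.49 Å long (bond order 0.96), N7-C4 is 1.39 Å long (1.09).

Where does the transition state lie? The transition state comes at 54% of the stretch of the path in which the bonds change. What do C1-O9 and N7-C4 look like there? 54% into the stretch of the path in which the bonds change, the electronic energy at B3LYP-D3(BJ)/def2-SVP in the gas phase stands at 52.8 kcal/mol above the minimum at the reactant end of the path; C1-O9 is 2.46 Å long (bond order 0.11), N7-C4 is 1.67 Å long (0.61). At this place on the path, C1-O9 is further along than N7-C4 at the transition state. The blind forecast that the transition state would be late holds: judged by how far the bond changes have come, the transition state is late.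

How high is the barrier? The calculation gives a 52.8 kcal/mol barrier in electronic energy above the minimum at the reactant end of the path at B3LYP-D3(BJ)/def2-SVP in the gas phase. Beside it stands a 57.9 kcal/mol barrier in electronic energy above the minimum at the reactant end of the path at ωB97M-V/def2-TZVP//B3LYP-D3(BJ)/def2-SVP in the gas phase. The blind forecast of 40.0 kcal/mol for the barrier in electronic energy above the minimum at the reactant end of the path at B3LYP-D3(BJ)/def2-SVP in the gas phase lies 12.8 kcal/mol under the calculated value.

Do the two bonds change together or one after the other? The blind forecast that C1-O9 would change before N7-C4 along the path holds: along the path C1-O9 changes before N7-C4. C1-O9 reaches half of its change at 27% of the stretch of the path in which the bonds change, and N7-C4 reaches half of its change at 58% of that stretch. Regarding the shape of the path, the blind forecast that the path would run in two stages does not hold: along the path the bonds change in one stage.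

How do C1-O9 and N7-C4 stand further on? 74% into the stretch of the path in which the bonds change, the electronic energy at B3LYP-D3(BJ)/def2-SVP in the gas phase stands at 50.9 kcal/mol above the minimum at the reactant end of the path; C1-O9 is 2.72 Å long (bond order 0.03), N7-C4 is 1.90 Å long (0.36). At 74% of that stretch the path is not yet at its end: the energy there lies 12.8 kcal/mol above the minimum at the product end of the path. The step as a whole comes to a reaction energy of 38.1 kcal/mol in electronic energy between the minima at the two ends of the path at B3LYP-D3(BJ)/def2-SVP in the gas phase.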